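`c1c(Cc2cccc(c2)OC)s[c:2]([n:3]1)[NH:7][C:1](=[O:5])[c:4]1[o:8]ccc1C`

Beside the bond in your question, C1 carries O5 and a methylfuran ring, while N7 carries H7 and a thiazole ring through C2. You asked how this amide turns and what that costs, so here is the molecule: `c1c(Cc2cccc(c2)OC)s[c:2]([n:3]1)[NH:7][C:1](=[O:5])[c:4]1[o:8]ccc1C`. The moving part is C1-N7.

The motion is a rotation around the carbon-nitrogen bond in an N-aryl amide. At the outset H7 stands on the side of O5, and at the finish C2 does. Both energies and geometries are those of OrbMol v2 (a neural network potential).

A forecast was made blind: it had the drawing, the type of step and a note on the start, and no number. The forecaster took the start as the poorer geometry, with the thiazole ring pushed towards the methylfuran ring and probably twisted out of plane, at a cost in both conjugation and space. The finish looked like the usual secondary amide, with the thiazole ring in the amide plane, its sulfur in attractive contact with O5 and H7 possibly near O8, so the forecaster called the step downhill, by more than in a plain amide. For the barrier, the reasoning began from an ordinary gas-phase amide and trimmed it: the electron-poor thiazole competed for the N7 lone pair and could keep it conjugated at the saddle point, and the furan already donated into the carbonyl, weakening its demand on N7. Counting from the stable end and then subtracting the head start of the poorer form gave the climb from the start. At the saddle point the forecaster placed the N7 lone pair perpendicular to the carbonyl system, so C1-N7 lost its double character and had to stretch towards a single bond between a carbonyl carbon and a nitrogen.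

Numbers mean gas-phase electronic energy, counted from the starting form. The computation finds a climb of 11.5 kcal/mol to the saddle point. The path started from a single starting conformer. The step ends 6.7 kcal/mol below its start. That leaves a return barrier of 18.2 kcal/mol. For the barrier the guess, 11.5 kcal/mol, equals what was computed. For the end minus the start the guess was -6.0 kcal/mol, 0.7 kcal/mol too high.

The torsion angle O5-C1-N7-H7 is about 15° at the outset, 70° at the top and about 180° at the finish. The dihedral angle O5-C1-N7-C2 reads -62° at the top, against about -160° at the outset and about 0° at the finish. At the top H7 and C2 straddle the carbonyl plane and lean toward O5. C1-N7 goes from 1.38 Å through 1.44 Å at the top to 1.37 Å. For the axis at the saddle point the guess, 1.44 Å, equals what was computed. At the top C1-O5 comes to 1.21 Å; it is 1.21 Å at the outset and 1.22 Å at the finish. The angle sum at N7 is 360° at the outset, about 340° at the top and 360° at the finish.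

Just one of the two ways over the top was computed. C2-N7 turns as well on the way. At the top the twist about C2-N7 (zero when flat) comes to about 35°; it is about 40° at the outset and about 0° at the finish. C1-C4 turns as well on the way. At the outset the twist about C1-C4 (zero when flat) is about 35°, at the top about 0°, at the finish about 0°. The distance H7···O8 measures 3.3 Å at the top, against 3.8 Å at the outset and 2.2 Å at the finish.

OrbMol v2 mimics ωB97M-V with def2-TZVPD.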